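`Cc1ccc(/[N:7]=[CH:8]/[CH:1]=[CH:4]\[CH3:9])cc1`

What does swapping one group on the aryl ring of N7 do to a hydrogen shift along a chain?

Start with the 4-methylphenyl member: `Cc1ccc(/[N:7]=[CH:8]/[CH:1]=[CH:4]\[CH3:9])cc1>>Cc1ccc([NH:7]/[CH:8]=[CH:1]\[CH:4]=[CH2:9])cc1`. H9 travels from the terminal carbon C9 to the nitrogen N7. H9-C9 breaks and H9-N7 forms in the same step. The chain reorganises along the way: C9-C4 rises to a double bond, C1-C8 rises to a double bond, C4-C1 drops to a single bond, and C8-N7 drops to a single bond. The chain starts as an imine and ends as a diene carrying an amine nitrogen.

The other member starts from `[CH3:9]/[CH:4]=[CH:1]\[CH:8]=[N:7]\c1ccc(C(=O)OC)cc1`. Its chain is drawn identically. The aryl ring stands directly on N7, an atom that gains a bond. The only thing that differs is the group on that ring, at the position opposite the nitrogen: a methyl group in one member, a methyl ester in the other. That group is away from the reacting atoms, separated from them by the ring.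

Open questions, then. Does the barrier move, and in which direction? How far has each of the two bonds to H9 come at the transition state? Where does the step end in each member?

Barrier comes first. Unless something else is named, an energy here is an electronic energy at ωB97M-V/def2-TZVP on geometries from B3LYP-D3(BJ)/def2-SVP in the gas phase and a barrier is counted from the reactant at its lowest located minimum. Going across the pair, from the 4-methylphenyl member to the 4-(methoxycarbonyl)phenyl member the barrier in electronic energy above the reactant at its lowest located minimum at ωB97M-V/def2-TZVP//B3LYP-D3(BJ)/def2-SVP in the gas phase goes up by 1.8 kcal/mol, from 28.7 kcal/mol to 30.5 kcal/mol.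

Now the transition states, one at a time. The bond orders are of Wiberg's kind, in the IAO basis, at B3LYP-D3(BJ)/def2-SVP. N7 carries the changed ring. The bond to ask about is H9-N7, and then its partner H9-C9. How far has each come? Taking the methyl-bearing ring, H9-C9 and H9-N7 are about equally far along at the transition state of the 4-methylphenyl member. Turning to the ester-bearing ring, H9-C9 and H9-N7 are about equally far along at the transition state of the 4-(methoxycarbonyl)phenyl member.

Next, the two saddle points side by side: the two members are about the same in the H9-N7 distance, the H9-C9 distance, the mean share of their change in bond order that the two forming and breaking bonds have made and the synchronicity, all at the transition state. And their place along the path? The transition state is central in both members.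

Then the far end of the step, where the diene stands: the reaction energy in electronic energy between the reactant and the product, each at its lowest located minimum at ωB97M-V/def2-TZVP//B3LYP-D3(BJ)/def2-SVP in the gas phase for the 4-(methoxycarbonyl)phenyl member, 1.8 kcal/mol, is higher than that for the 4-methylphenyl member, 0.6 kcal/mol.

One barrier comparison remains for these notes: the barrier in electronic energy above the reactant at its lowest located minimum at B3LYP-D3(BJ)/def2-SVP in the gas phase for the 4-methylphenyl member, 25.3 kcal/mol, and that for the 4-(methoxycarbonyl)phenyl member, 25.8 kcal/mol, are about the same.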